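`C/[CH:6]=[CH:4]/[CH:1]=[CH2:3].O=C1C=CC(=O)[CH:8]=[C:5]1F`

Let me find the ring in which the bonds change. I walk it atom by atom: C3, C1, C4, C6, C5, C8, and back to C3. At the saddle point these reacting atoms form a ring of six, and the approach is endo.

Now the two molecules. One is `C/[CH:6]=[CH:4]/[CH:1]=[CH2:3]`, a chain with a methyl group on C6 and a methylene end at C3. The other is `O=C1C=CC(=O)[CH:8]=[C:5]1F`, a ring of six atoms with two carbonyl groups. Its C5 bears the fluorine. Its C8 bears a hydrogen.

What must happen to reach `C[C@@H:6]1[CH:4]=[CH:1][CH2:3][C@@H:8]2C(=O)C=CC(=O)[C@:5]12F`? C3-C8 forms. C6-C5 forms. That makes two new bonds. C3-C1 drops to a single bond. C4-C6 drops to a single bond. C8-C5 drops to a single bond. C1-C4 rises to a double bond. I commit to that list. The other double bond of the ring with the carbonyl groups stays as drawn. The product carries the fluorine on C5 and the methyl group on C6, on neighbouring carbons.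

The bookkeeping is done. Now the energies. How high is the saddle point above the two molecules? And what does the number become when a second and a third level are applied to the same structures? I need a convention here: what follows is electronic energy at B3LYP-D3(BJ)/def2-SVP in the gas phase wherever nothing else is named, with each barrier counted from the separated molecules.

I start with the geometry's own level. For the step I have a barrier of 5.0 kcal/mol in electronic energy above the separated molecules at B3LYP-D3(BJ)/def2-SVP in the gas phase. The product side comes next, with a reaction energy of -40.3 kcal/mol in electronic energy between the separate, relaxed molecules of the two sides at B3LYP-D3(BJ)/def2-SVP in the gas phase.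

Next I keep the functional's name and take the other basis set. A single point on the optimised structures gives a barrier of 9.6 kcal/mol in electronic energy above the separated molecules at B3LYP-D3(BJ)/def2-TZVP//B3LYP-D3(BJ)/def2-SVP in the gas phase. As for the shift, going from B3LYP-D3(BJ)/def2-SVP to B3LYP-D3(BJ)/def2-TZVP//B3LYP-D3(BJ)/def2-SVP, in electronic energy in the gas phase, raises the barrier, counted from the separated molecules, by 4.6 kcal/mol. For the product side this level yields a reaction energy of -31.8 kcal/mol in electronic energy between the separate, relaxed molecules of the two sides at B3LYP-D3(BJ)/def2-TZVP//B3LYP-D3(BJ)/def2-SVP in the gas phase.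

Then the third level, again as single points. Here the step has a barrier of 9.1 kcal/mol in electronic energy above the separated molecules at M06-2X/6-31G(d)//B3LYP-D3(BJ)/def2-SVP in the gas phase. Its product side shows a reaction energy of -46.8 kcal/mol in electronic energy between the separate, relaxed molecules of the two sides at M06-2X/6-31G(d)//B3LYP-D3(BJ)/def2-SVP in the gas phase. Against the geometry's own level, going from B3LYP-D3(BJ)/def2-SVP to M06-2X/6-31G(d)//B3LYP-D3(BJ)/def2-SVP, in electronic energy in the gas phase, raises the barrier, counted from the separated molecules, by 4.1 kcal/mol. Outside that comparison, ωB97M-V/def2-TZVP, which benchmarks usually find more accurate, gives this step a barrier of 13.4 kcal/mol and a reaction energy of -43.1 kcal/mol on the same geometries.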